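Which bonds have to be made and broken, atom by atom, in `C[Si](C)(C)[C:1]([CH:9]=[CH2:6])=[N+:2]=[N-:4]>>C[Si](C)(C)[C:1]1=[CH:9][CH2:6][N:4]=[N:2]1`? One bond has to be made, C6-N4, and nothing has to be broken outright: the rest is a reshuffling of bond orders along a chain. Where does that chain begin? At the left of the arrow you have an open molecule in which C1 carries three things: the trimethylsilyl group, the vinyl group and the diazo group. The vinyl group is C9 double-bonded to C6, with C6 as its methylene end. The diazo group is N2 and N4, with C1 doubly bound to N2, N2 doubly bound to N4, a formal plus charge on N2 and a formal minus charge on N4. So read along the backbone: C6, C9, C1, N2, N4, five atoms in an open row, with C6 and N4 as its two ends. What happens when those two ends meet? The row closes on itself and you get the five-membered ring at the right of the arrow. Now walk round that ring. C6-N4 is the new bond. C6-C9 drops to a single bond, C9-C1 rises to a double bond, and C1-N2 drops to a single bond. N2-N4 stands as a double bond in both drawings, and the formal charges are gone from the right side. Does any atom come or go? No: the same atoms stand on both sides, no hydrogen has moved, and the trimethylsilyl group stays on C1. You are looking at one molecule turning into an isomer of itself. How high is the pass between these two structures?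

Each number in a solvent rests on single points at the gas-phase geometries, in electronic energy at B3LYP-D3(BJ)/def2-SVP, and is set against the gas phase; the barrier is counted from the minimum at the reactant end of the path; up to 0.5 kcal/mol counts as about the same. The calculation gives this step a barrier of 28.9 kcal/mol in the gas phase. In the conductor-like model acetonitrile lowers the barrier by 0.3 kcal/mol and toluene lowers it by 0.1 kcal/mol: both count as about the same as in the gas phase. C1 is the ring atom that bears the trimethylsilyl group in the drawn product. In SMD acetonitrile lowers the barrier by 0.8 kcal/mol and toluene lowers it by 0.5 kcal/mol: the second counts as about the same as in the gas phase. The conductor-like model and SMD lie within 0.5 kcal/mol of each other in the barrier, for each solvent. Charges are IAO charges. The labelled atoms are the five atoms of the ring as drawn in the product, C1, C9, C6, N2 and N4, and the bonds that change at them are C6-N4, C9-C1, C6-C9, C1-N2 and N2-N4. At the transition state the labelled atoms bear 0.35 e less charge, signs aside, than at the reactant end of the path. Of every 100 steps computed alike whose labelled atoms bear over 0.10 e less charge, signs aside, at the transition state, acetonitrile in the conductor-like model lowers the barrier in 31, leaves it about the same in 35 and raises it in 34: this step is one of the 35 with about the same barrier; in SMD acetonitrile lowers this step's barrier.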